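The step as drawn: `c1c(-c2csc(N)n2)c(c2cc(F)c(N3CCN(CC3)C[CH:8]=[CH2:7])cc2n1CC)=O.c1c(ccc([C:1]#[N+:5][O-:4])c1)F>>[C@H:8]1(CN2CCN(CC2)c2cc3c(cc2F)c(c(cn3CC)-c2nc(sc2)N)=O)[O:4][N:5]=[C:1]([CH2:7]1)c1ccc(cc1)F`. On the substrate, C7 is a bare terminal methylene end, and C8 bears the methylene group that ties the double bond to a piperazine nitrogen. The other piperazine nitrogen carries the quinolone, which bears the aminothiazole. On the fluorophenyl nitrile oxide, C1 bears the aryl ring, and N5 and O4 complete the reacting unit. In kind, the step is a cycloaddition of a nitrile oxide to a terminal alkene. In the product, C7-C1 and C8-O4 are new bonds. C7-C8 falls to a single bond, and C1-N5 drops to a double bond. The product carries a new five-membered ring.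

The forecaster was shown the drawings, the bonds that change, the method and what was asked, and no number. The forecaster reasoned that nitrile oxides were reactive dipoles and that a strongly exothermic ring closure would give an early transition state with both forming bonds long. It expected C7-C1 to be the shorter forming bond and C8-O4 the longer contact. The forecaster reasoned that the barrier would combine a typical height for such additions with a share of lost binding. It thought the large quinolone and aminothiazole portion would bind the fluorophenyl nitrile oxide on the reactant side. It expected part of that binding to be given up at the transition state.

Energies and coordinates were obtained with OrbMol v2, a neural network potential. The potential was fitted to ωB97M-V/def2-TZVPD. Geometries and energies both carry a correction from a small network trained on related steps at the potential's target DFT level. The zero is the complex of both partners, in gas-phase electronic energy. GFN2-xTB supplied the Wiberg bond orders and the charges.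

What does the saddle point look like? The optimised structure has lengths of 2.19 Å for C7-C1 and 2.31 Å for C8-O4 in the transition structure. The forecast of 2.22 Å for C7-C1 lay 0.03 Å too long. On the carbon-oxygen contact, the forecast of 2.42 Å for C8-O4 turned out 0.11 Å too long.

How far have the bonds changed in that picture? The new contacts show C7-C1 with a bond order of 0.26 and C8-O4 with a bond order of 0.17. The calculation also has C7-C8 with a bond order of 1.71, C1-N5 with a bond order of 2.06 and N5-O4 with a bond order of 1.37.

Which way does charge move between the reactants? The substrate has given up electron density at the transition state, and the fluorophenyl nitrile oxide has taken up electron density at the transition state.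

How high is the step? The calculation returns a barrier that comes to 19.2 kcal/mol. The blind guess of 15.5 kcal/mol for the barrier was 3.7 kcal/mol too low. A single arrangement and conformer of the partners was followed, and a lower one may exist.

In the product, the new ring has C7-C1 measuring 1.50 Å at the product end and C8-O4 measuring 1.45 Å at the product end. The whole step carries a reaction energy that comes to -46.9 kcal/mol, from start to end of the path.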